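`Oc1ccc([C@H:6]2[CH:3]=[CH:9][CH2:5]2)cc1>>Oc1ccc(/[CH:6]=[CH:3]/[CH:9]=[CH2:5])cc1`

`c1ccc(C[C@H:6]2[CH:3]=[CH:9][CH2:5]2)cc1>>c1ccc(C/[CH:6]=[CH:3]/[CH:9]=[CH2:5])cc1`

The two reactions shown share their class: either one, taken from left to right as drawn, is an electrocyclic ring opening of a cyclobutene.

Same in both: the core. The left-hand side of each reaction is a four-membered carbon ring holding one double bond and one substituent. The right-hand side is an open chain of four carbons holding two double bonds, with the substituent at one end and a methylene end at the other. The labels are shared by both members. The ring atoms are C6, C3, C9 and C5, in that order round the ring. The C6-C5 bond is gone on the right-hand side. C6-C3 and C9-C5 are single on the left-hand side and double on the right-hand side. C3-C9 is double on the left-hand side and single on the right-hand side.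

The one thing changed is the group on C6. In the 4-hydroxyphenyl member, C6 carries a phenyl ring directly, with a hydroxyl group on the ring carbon opposite the point of attachment. This group stands on an atom whose bonds change, on both sides of the arrow. In the benzyl member, C6 carries a methylene carbon, and that carbon carries an unsubstituted phenyl ring. On both sides of the arrow, the methylene stands on C6 and the phenyl ring stands one carbon away from it.

Either member's reaction energy is a difference between the reactant and the product, each at its lowest located minimum: right-hand side less left-hand side; neither the level nor the medium changes: each number is a reaction energy at B3LYP-D3(BJ)/def2-SVP in the gas phase; a difference of 1.0 kcal/mol or less is too close to call; above that, the lower reaction energy is the more negative or less positive one; the structures of reactants and products were optimised once, at B3LYP-D3(BJ)/def2-SVP, and their harmonic frequencies come from that level too; the conditions behind a free energy are an ideal gas at 1 atm for each molecule, and 298.15 K.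

In electronic energy the reaction energy of the 4-hydroxyphenyl member is -17.6 kcal/mol and that of the benzyl member -12.9 kcal/mol; the 4-hydroxyphenyl member's reaction energy is the lower of the two, by 4.7 kcal/mol.

Taken in free energy, the reaction energy is -18.7 kcal/mol in the 4-hydroxyphenyl member's case and -14.6 kcal/mol in the benzyl member's, so that the 4-hydroxyphenyl member lies 4.1 kcal/mol lower.

Run the benzyl member's reaction forwards and the 4-hydroxyphenyl member's backwards, on paper: the energy of that exchange is the benzyl member's reaction energy less the 4-hydroxyphenyl member's.

Between electronic energy and free energy the shifts in reaction energy are -1.1 kcal/mol for the 4-hydroxyphenyl member, -1.7 kcal/mol for the benzyl member: the difference goes from +4.7 kcal/mol to +4.1 kcal/mol, a change of 0.6 kcal/mol.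

Within the class (177 counted pairs from 120 reactions), the median sizes are 1.2 kcal/mol for the shift of a reaction energy and 0.4 kcal/mol for the change of a difference; in eight pairs out of ten the change stays at 0.7 kcal/mol or less; a lower member is named in electronic energy in 114 pairs; in free energy that member stays lower in 108, gives way in none, and the call is too close in 6; this pair is part of that count.

Looking ahead to the next pair of this class, take the difference in free energy to be its value in electronic energy: within 0.7 kcal/mol of that value eight times out of ten; of the 114 ranked pairs the ranking survives in 108; one reaction energy alone shifts by 1.2 kcal/mol in the median, at least double the 0.4 kcal/mol of a difference; the counts compare one setting with the other and give no verdict on the harmonic treatment.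

This pair: a change of 0.6 kcal/mol in the difference, within the 0.7 kcal/mol that covers eight pairs in ten; in electronic energy as in free energy, the lower reaction energy belongs to the 4-hydroxyphenyl member.

How often such an estimate holds was counted on some computed cases of the class; for further cases it may hold less often.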